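I start with the drawing: `C[C:1](=[CH2:3])/[C:6](C)=[CH:5]\[CH3:7]>>C/[C:1]([CH3:3])=[C:6](\C)[CH:5]=[CH2:7]`. C1 carries a methyl group and is double-bonded to C3, a methylene end. C6 carries a methyl group too, and C1 and C6 are joined by a single bond. C5 holds one hydrogen and is double-bonded to C6. Next to C5 stands C7, a methyl carbon, and H7 is one of its hydrogens. So the chain runs C3, C1, C6, C5, C7, and H7 sits on C7.

As drawn, from left to right, this step is a [1,5]-sigmatropic hydrogen shift.

What must change? H7-C7 breaks. H7-C3 forms. C1-C3 drops to a single bond, and C5-C6 drops to a single bond. C1-C6 rises to a double bond, and C5-C7 rises to a double bond. I read all of that off the two drawings.

From the structures alone one would expect a single motion, with no intermediate. The forecaster reasoned that H7 would leave C7 as it reaches C3. It reasoned that H7 would sit roughly midway between the two end carbons at the transition state. The forecaster judged that the alkenes on the two sides would roughly balance. It concluded that the step should be close to thermoneutral, and that the transition state should be central. The forecaster reasoned that the two bonds at H7 should change in concert. The forecaster argued that the barrier would come from stretching H7 between carbons that start apart.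

On to the energies. Here the level is B3LYP-D3(BJ)/def2-SVP in the gas phase, energies are told in electronic energy and a barrier is measured from the minimum at the reactant end of the path, save where something else is named. By bond order is meant the Wiberg bond order in the IAO basis, by charge the IAO charge.

I watch H7 between C7 and C3. Once 26% of the stretch of the path in which the bonds change lies behind, the electronic energy at B3LYP-D3(BJ)/def2-SVP in the gas phase has come to 23.6 kcal/mol above the minimum at the reactant end of the path; H7-C3 measures 1.76 Å (bond order 0.13), H7-C7 measures 1.15 Å (0.81).

Where does the transition state lie? The transition state lies at 48% of the stretch of the path in which the bonds change. The blind forecast that the transition state would be central holds: judged by how far the bond changes have come at the transition state, 51% on average (under 40% early, over 60% late), the transition state is central; the per cent of the stretch says where it lies on the way, which is another measure.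

How high is it? The calculation gives a barrier of 38.9 kcal/mol at ωB97M-V/def2-TZVP//B3LYP-D3(BJ)/def2-SVP in the gas phase, in electronic energy, above the minimum at the reactant end of the path. Beside that comes a barrier of 34.0 kcal/mol at B3LYP-D3(BJ)/def2-SVP in the gas phase, in electronic energy, above the minimum at the reactant end of the path. The blind forecast of 35.0 kcal/mol for the barrier in electronic energy above the minimum at the reactant end of the path at B3LYP-D3(BJ)/def2-SVP in the gas phase came out 1.0 kcal/mol too high, which counts as a hit.

Do H7-C7 and H7-C3 change together or one after the other? At the transition state, H7-C7 and H7-C3 are about equally far along. H7-C3 is half changed at 49% of the stretch of the path in which the bonds change, and H7-C7 is half changed at 47% of that stretch. The blind forecast that the two bonds would change together along the path is left without a verdict here.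

Now the shape of the path. The forecast that the path would run in one stage holds: along the path the bonds change in one stage.

I return to H7, C3 and C7. Once 97% of the stretch of the path in which the bonds change lies behind, the electronic energy at B3LYP-D3(BJ)/def2-SVP in the gas phase has come to 15.6 kcal/mol above the minimum at the reactant end of the path; H7-C3 measures 1.11 Å (bond order 0.90), H7-C7 measures 2.04 Å (0.05). At 97% of that stretch the path is not yet at its end: the energy there lies 13.7 kcal/mol above the minimum at the product end of the path. The step has a reaction energy of 1.9 kcal/mol at B3LYP-D3(BJ)/def2-SVP in the gas phase, in electronic energy, between the minima at the two ends of the path.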